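`C=[C:2](C)[CH3:7].C/[N:4]=[CH:3]/[NH2:8]`

Trust nothing here until the atoms have been counted. The reacting atoms form a ring of six: C2, C7, H8, N8, C3 and N4. Four of them come from the amidine `C/[N:4]=[CH:3]/[NH2:8]`, where N8 carries H8, C3 is joined to N8 and N4, and N4 bears a methyl group. The other two come from the alkene `C=[C:2](C)[CH3:7]`, where C2 holds the methyl carbon C7. The products are `[H]/[N:8]=[CH:3]/[N:4](C)[C:2](=C)C` and methane, `[CH4:7]`.

What has to happen can be read from these drawings. N4-C2 forms and H8-C7 forms. N8-H8 breaks and C7-C2 breaks. Within the amidine the double bond is drawn between N4 and C3 on the reactant side and between N8 and C3 on the product side. So the ring passes a nitrogen onto C2, pushes a methyl group off C2, and hands that methyl group a hydrogen atom.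

A drawing says nothing of sequence or of cost, and that leaves three questions. Do the four bonds change at once or one after another? Where on the path does the transition state lie? How high is the barrier?

Before any number is read, its meaning has to be fixed. For the bonds, by bond order is meant the Wiberg bond order in the IAO basis, by charge the IAO charge. For the energies, unless something else is named, an energy here is an electronic energy at B3LYP-D3(BJ)/def2-SVP in the gas phase, and a barrier is counted from the complex of the two partners.

The place to begin looking is the middle of the path, with two pairs of atoms in view. One pair is N4 and C2, which must join. The other is C2 and C7, which must part. H8 also deserves a glance: to which neighbour does it still belong? In the calculation, 51% into the stretch of the path in which the bonds change, the electronic energy at B3LYP-D3(BJ)/def2-SVP in the gas phase stands at 73.9 kcal/mol above the complex of the two partners; H8-C7 is 2.06 Å long (bond order 0.03), N4-C2 is 1.55 Å long (0.84), N8-H8 is 1.02 Å long (0.84), C7-C2 is 1.80 Å long (0.78).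

Is there then a sequence among the bonds at C2? As for the two bonds at that carbon, along the path C7-C2 lags behind N4-C2. And the hydrogen, measured against the new bond to nitrogen? Here along the path H8-C7 lags behind N4-C2. The two bonds to H8 can be asked about as a pair as well, and along the path N8-H8 and H8-C7 change together.

Where is the top of the path? On the computed path, the transition state comes at 64% of the stretch of the path in which the bonds change.

Now the cost. The top of this path corresponds to a 78.3 kcal/mol barrier in electronic energy above the complex of the two partners at B3LYP-D3(BJ)/def2-SVP in the gas phase. A sceptic wants a second opinion on the same geometry, and it comes out as an 81.7 kcal/mol barrier in electronic energy above the complex of the two partners at ωB97M-V/def2-TZVP//B3LYP-D3(BJ)/def2-SVP in the gas phase.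

What remains is the far side of the top. The atom to watch there is H8, between N8 and C7, and beside it the gap between C7 and C2. Further toward the products, 74% into the stretch of the path in which the bonds change, the electronic energy at B3LYP-D3(BJ)/def2-SVP in the gas phase stands at 75.3 kcal/mol above the complex of the two partners; H8-C7 is 1.73 Å long (bond order 0.21), N4-C2 is 1.48 Å long (0.95), N8-H8 is 1.11 Å long (0.66), C7-C2 is 2.20 Å long (0.31).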